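The forecaster in this case had the structures, the bonds that change, the level and the medium before it, and no number of the calculation. It could not see how high the saddle point lies, how long the breaking bond is there, or how far any bond has come by then.

The step as drawn is `CC[C:2]1=[CH:7][C:3](=O)[C@H:1]1[Si](C)(C)C>>CC/[C:2]([CH:7]=[C:3]=O)=[CH:1]/[Si](C)(C)C`. As drawn, from left to right, this step is an electrocyclic ring opening of a cyclobutenone to a vinylketene.

The reactant is a four-membered ring with a carbonyl group. Going round the ring one meets C1, C2, C7 and C3. C3 carries the carbonyl oxygen, C1 carries the trimethylsilyl group and one hydrogen, C2 carries the ethyl group, and C7 carries one hydrogen. The ring double bond lies between C2 and C7. In the drawn product the ring is gone: C3-C1 breaks, C7-C2 drops to a single bond, C2-C1 rises to a double bond and C3-C7 rises to a double bond. C3 then stands between two double bonds, one to C7 and one to the oxygen. The substituents stay where they were, and no bond forms between atoms that were apart.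

The forecaster reasoned that the trimethylsilyl group would be the one group that must rotate, and that it would turn inward toward the ketene arm. The forecaster argued that silicon would tolerate this turn much better than an alkyl group, because its empty orbitals would accept density from the breaking bond. It judged that the path should therefore carry no large penalty. The forecaster expected the carbonyl at C3 to lower the barrier relative to a bare cyclobutene opening, and it expected the ethyl group on C2 to give the conjugated product mild stabilisation. The forecaster pictured a concerted pericyclic event, and it concluded that the transition state should sit near the middle of the coordinate. The forecaster also guessed a length for C3-C1 at that point.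

Energies come next. Barriers are counted from the reactant at its lowest located minimum; unless something else is named they are given in free energy (low modes after Grimme, 1 M), in the gas phase, at ωB97M-V/def2-TZVP//B3LYP-D3(BJ)/def2-SVP. For the overall step the calculation has a reaction energy in free energy (low modes after Grimme, 1 M) between the separate, relaxed molecules of the two sides at ωB97M-V/def2-TZVP//B3LYP-D3(BJ)/def2-SVP in the gas phase that comes to 0.9 kcal/mol. The climb to the saddle point comes out as a barrier in free energy (low modes after Grimme, 1 M) above the reactant at its lowest located minimum at ωB97M-V/def2-TZVP//B3LYP-D3(BJ)/def2-SVP in the gas phase that comes to 23.4 kcal/mol. The blind forecast of 27.0 kcal/mol for the barrier in free energy (low modes after Grimme, 1 M) above the reactant at its lowest located minimum at ωB97M-V/def2-TZVP//B3LYP-D3(BJ)/def2-SVP in the gas phase came out 3.6 kcal/mol too high.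

The geometry of the ring bond that breaks is the next question. The optimised structures show a C3-C1 distance of 1.57 Å at the reactant end of the path and a C3-C1 distance of 2.17 Å at the transition state. The forecast of 2.12 Å for C3-C1 came out 0.05 Å too short, which counts as a hit.

Beyond distances, two further measures apply. By bond order is meant the Wiberg bond order in the IAO basis, by charge the IAO charge, at B3LYP-D3(BJ)/def2-SVP. The carbonyl carbon has 0.38 e on C3 at the reactant end of the path and 0.40 e on C3 at the transition state. The silyl-bearing carbon has -0.45 e on C1 at the reactant end of the path and -0.53 e on C1 at the transition state.

How far have the bonds come at the saddle point? The computed structure has C3-C1 with a bond order of 0.39, beside C3-C7 with a bond order of 1.36. In the same structure stand C2-C1 with a bond order of 1.35 and C7-C2 with a bond order of 1.35. C3-C1 has made 60% of its change in bond order. The blind forecast that the transition state would be central does not hold: this is a late transition state.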